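In `C=[CH:7]O.N=[C:4](N)[NH2:2]>>[H]/N=[C:4](\N)[C:7](=C)O.[NH3:2]`, the vinyl alcohol partner carries a hydroxyl group and the hydrogen H7 on C7, with a double bond from C7 to a methylene end; the guanidine partner has C4 at its centre, bonded to an imine nitrogen, to an amino group and to the amino nitrogen N2, which bears two hydrogens of its own. What changes in this step is this: a carbon-carbon bond forms, a hydrogen-nitrogen bond forms, a carbon-hydrogen bond breaks and a carbon-nitrogen bond breaks; the class of this step holds steps that start from two molecules, taken from a public data set and computed anew, that share one pattern of such changes with it. For the class it counts which bonds change and which of them share an atom, nothing else in the molecules; no member has more than 10 non-hydrogen atoms.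

Two bonds form and two break, and each of the four named atoms C4, C7, N2 and H7 stands in two of the four. On the alcohol side C7-H7 breaks, and on the guanidine side C4-N2 breaks. The new bonds join those same atoms crosswise: C4-C7 forms between the two carbons, and N2-H7 forms between the nitrogen and the hydrogen. At the saddle point the reacting atoms make a ring of four atoms, with H7 between C7 and N2 and with C4 between N2 and C7. The product that holds both carbons has C4 bearing C7 where it bore N2, and C7 bearing C4 where it bore H7. The other product is ammonia, N2 with the former H7 as its third hydrogen.

Both barriers count from the separated molecules, at B3LYP-D3(BJ)/def2-SVP, with geometries and harmonic frequencies of that level, as ideal gases at 298.15 K and 1 atm each; in this class two molecules meet at the saddle point. Three terms lead from the electronic barrier to the free energy of activation: zero-point energy, thermal enthalpy, and minus the temperature times the entropy, each as a change. For this step the calculation gives 68.7 kcal/mol in electronic energy and 79.0 kcal/mol in free energy: its correction is +10.3 kcal/mol. At the saddle point the two partners travel and tumble as one body; the free motion that is lost shows in the entropy term, +11.6 kcal/mol by itself. 130 of this class's steps give a median correction of +9.7 kcal/mol; their middle four fifths span +8.3 kcal/mol to +11.2 kcal/mol; the step told here lies inside that range. On a further step of the class add 9.7 kcal/mol to the electronic barrier and keep a margin of 1.5 kcal/mol: that held in at least four of five counted steps. This step's own sum, 78.4 kcal/mol, misses the computed 79.0 kcal/mol by 0.6 kcal/mol: inside the margin.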